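Notes for later. Structures first: `c1(OC[CH:4]=[CH2:6])c2ccccc2c2[nH]c(Nc3cc(F)ccc3)c(c2[c:1]1)C(OCC)=O>>[C@@H:4]1(COc2c3ccccc3c3[nH]c(Nc4cccc(F)c4)c(c3[c:1]21)C(OCC)=O)[CH2:6]`. The radical carbon C1 sits on the aromatic ring, next to the carbon that carries the allyloxy oxygen. Its other neighbour is a ring-fusion carbon of the pyrrole ring, and the next carbon round bears the ethyl ester. C4 is the inner alkene carbon and C6 the terminal methylene. C4-C1 forms, C6-C4 turns into a single bond, and the radical sits on C6 in the product. In kind, the step is a five-membered ring closure by an aryl radical on an allyl group.

The forecaster reasoned that the aryl radical would be very reactive and that the ring would do nothing to stabilise it. It argued that trading a pi bond for a stronger sigma bond should make the step strongly exothermic. The forecaster inferred an early transition state with a small barrier. It thought the short tether could reach the radical carbon at a slight cost. The ester group close to C1 should raise the barrier slightly. The forecaster argued that the ester should also make the radical more electrophilic, and that this should partly offset the penalty. The forming C4-C1 bond should stay long at that transition state, past a normal single bond.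

Now the geometry. The alkene bond of the reactant comes out with a C6-C4 distance of 1.32 Å at the path's reactant end. The optimised saddle point shows a C4-C1 distance of 2.30 Å at the transition state, beside C6-C4 at 1.35 Å at the transition state. The guess of 2.30 Å for C4-C1 proved right to the printed digit. The product has C4-C1 measuring 1.52 Å at the end of the path, beside C6-C4 at 1.49 Å in the path's last minimum.

Next, the energies. The scale is gas-phase electronic energy, from the starting minimum. Behind both energies and geometries stands OrbMol v2, a neural network potential. The ring closure comes with a 4.2 kcal/mol barrier. The blind guess of 5.5 kcal/mol for the barrier was 1.3 kcal/mol too high. For the whole step the computation yields a reaction energy that comes to -33.4 kcal/mol between the minima at either end. One starting conformer stands behind the barrier. The potential mimics ωB97M-V in def2-TZVPD.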